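The step is `O=C1C[NH:2][CH:5]1[N:8]=[C:3]=O>>O=C1C[NH:2][C:3](=O)[N:8]=[CH:5]1`: on C5 sits an isocyanate group, joined through N8, and right next to C5 in the ring stands the N-H nitrogen N2. The bonds that change in this step: a carbon-nitrogen bond forms, a carbon-nitrogen bond breaks, a carbon-nitrogen single bond becomes a double bond and a carbon-nitrogen double bond becomes a single bond; the members of its class, steps that start from one molecule, drawn from a public data set and recomputed here, share this pattern. The class takes in which changing bonds share an atom and leaves out all else in a structure; in size the members go up to 10 non-hydrogen atoms.

What is the reactant `O=[C:3]=[N:8][CH:5]1[NH:2]CC1=O`? It is a four-membered ring of C5, N2, a methylene carbon and a ketone carbon. The ketone carbon stands on C5 and the methylene carbon on N2. C5 bears one hydrogen and the isocyanate group, whose central carbon C3 is double-bonded to N8 and to an oxygen.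

Which bonds change between which atoms? N2-C5 breaks, and the four-membered ring opens. N2-C3 forms. C3-N8 drops to a single bond, and C5-N8 rises to a double bond.

What do the reacting atoms form at the saddle point? There N2, C3, N8 and C5 form a ring of four atoms.

What is new in the product `O=C1[CH:5]=[N:8][C:3](=O)[NH:2]C1`? Its ring has six members. C3 is now a ring carbonyl carbon between N2 and N8, and C5, with its one hydrogen, is an imine carbon.

B3LYP-D3(BJ)/def2-SVP, gas phase, for energies, geometries and harmonic frequencies alike; in this class one molecule passes through the saddle point, and both barriers count from the minimum at the reactant end of the path. The energy that vibrations keep at absolute zero, the zero-point energy, differs between starting point and saddle point: that difference is added to the electronic barrier. This step has an electronic barrier of 39.9 kcal/mol; with zero-point energy it stands at 38.7 kcal/mol: a correction of -1.2 kcal/mol. Among 99 steps of this class the correction runs from -2.5 kcal/mol to -0.8 kcal/mol in four cases of five, with -1.6 kcal/mol as its median; the step told here lies inside that range. A margin of 0.9 kcal/mol around the electronic barrier less 1.6 kcal/mol took in at least four in five of these steps: keep it for a further step. Here: 38.3 kcal/mol with the median correction, 38.7 kcal/mol by the calculation: 0.4 kcal/mol apart, inside the margin.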